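I start with what is drawn: `N#Cc1ccc([N:2]=[N+:7]=[N-:6])cc1.C/[CH:1]=[CH:8]\[N+](=O)[O-]>>C[C@H:1]1[N:6]=[N:7][N:2](c2ccc(C#N)cc2)[C@H:8]1[N+](=O)[O-]`. N2 carries the 4-cyanophenyl ring. N7 is the central azide nitrogen and N6 is the terminal one. C8 carries the nitro group and C1 carries a methyl group. The partner reaction is `C[N:2]=[N+:7]=[N-:6].C/[CH:1]=[CH:8]\[N+](=O)[O-]>>C[N:2]1[N:7]=[N:6][C@@H:1](C)[C@H:8]1[N+](=O)[O-]`. There a methyl group stands on N2. Two bonds form: N2-C8 and N6-C1. A ring closes through N2, N7, N6, C1 and C8. The varied group sits directly on an atom that takes a new bond.

What would one expect from the structures alone? The forecaster reasoned that the methyl group would raise the filled orbital of the azide. That should help its interaction with the empty orbital of the nitroalkene. The cyano-bearing ring should lower that orbital and hurt the interaction. The forecaster judged that the cost of bending the azide would decide the matter. It reasoned that the aryl ring would let the bent azide delocalize and bend at less cost. It expected the cyano group to extend that delocalization. The forecaster concluded that this would outweigh the orbital penalty. It expected the 4-cyanophenyl member to have the lower barrier, and it guessed a definite size for the gap.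

What follows is electronic energy at ωB97M-V/def2-TZVP on geometries from B3LYP-D3(BJ)/def2-SVP in the gas phase, with each barrier counted from the separated molecules, wherever nothing else is named. Now the order of the two members. The blind forecast that the 4-cyanophenyl member would have the lower barrier does not hold: the barrier in electronic energy above the separated molecules at ωB97M-V/def2-TZVP//B3LYP-D3(BJ)/def2-SVP in the gas phase for the methyl member, 17.4 kcal/mol, is lower than that for the 4-cyanophenyl member, 18.9 kcal/mol. Set side by side, the barrier in electronic energy above the separated molecules at ωB97M-V/def2-TZVP//B3LYP-D3(BJ)/def2-SVP in the gas phase of the 4-cyanophenyl member lies 1.5 kcal/mol above that of the methyl member. The blind forecast of 2.0 kcal/mol for the gap by which the 4-cyanophenyl member would lie below the other, both barriers taken in electronic energy above the separated molecules at ωB97M-V/def2-TZVP//B3LYP-D3(BJ)/def2-SVP in the gas phase, came out 3.5 kcal/mol too large.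

I go to the transition states now. The ring of reacting atoms has five atoms in each. The varied group sits on N2. The bond to ask about now is N2-C8. The 4-cyanophenyl member shows N2-C8 measuring 2.16 Å at the transition state of the 4-cyanophenyl member, and the methyl member shows N2-C8 measuring 2.13 Å at the transition state of the methyl member. Now N6-C1, the bond at the terminal nitrogen. N6-C1 at the transition state of the methyl member, 2.04 Å, is longer than that bond at the transition state of the 4-cyanophenyl member, 1.99 Å. I set the two forming bonds against each other inside each member. N2-C8 at the transition state of the 4-cyanophenyl member, 2.16 Å, is longer than N6-C1, 1.99 Å. N2-C8 at the transition state of the methyl member, 2.13 Å, is longer than N6-C1, 2.04 Å.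

I turn to the charges. Charges are IAO charges and bond orders are Wiberg bond orders in the IAO basis, at B3LYP-D3(BJ)/def2-SVP. N6 is the atom to look at. The charge on N6 at the transition state of the methyl member, -0.16 e, is more negative than that at the transition state of the 4-cyanophenyl member, -0.13 e. The two members are about the same in the charge on N2, the charge on C8 and the charge on C1, all at the transition state. Where on the path do the two saddle points stand? The transition state is early in both members.

Where does the step end? It ends in the closed ring. The reaction energy in electronic energy between the separate, relaxed molecules of the two sides at ωB97M-V/def2-TZVP//B3LYP-D3(BJ)/def2-SVP in the gas phase for the 4-cyanophenyl member, -33.8 kcal/mol, is higher than that for the methyl member, -35.6 kcal/mol. I go back once more to the two barriers. The barrier in electronic energy above the separated molecules at B3LYP-D3(BJ)/def2-SVP in the gas phase for the 4-cyanophenyl member, 12.7 kcal/mol, is higher than that for the methyl member, 11.6 kcal/mol.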